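The reactant `C[n:4]1o[c:1](O)[cH:3][c:9]1=[O:2]` is a five-membered ring. In it N4 carries a methyl group and sits between the ring oxygen and the carbonyl carbon C9, whose exocyclic oxygen is O2. On the other side of the ring oxygen stands C1, which bears a hydroxyl group, and the carbon C3, with its one hydrogen, links C1 to C9. The product `C[N:4]1O[C@:1]1(O)[CH:3]=[C:9]=[O:2]` keeps the methyl group on N4 and the hydroxyl group on C1, but N4, the ring oxygen and C1 now make up a three-membered ring, and C3, C9 and O2 hang from C1 as an open cumulated chain. As drawn, N4-C1 forms and N4-C9 breaks. The bond C1-C3 drops to a single bond, and C9-C3 rises to a double bond. Nitrogen thus moves from one end of the three-carbon unit to the other, and the reacting atoms form a ring of four atoms at the transition state.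

From the structures alone, the forecaster reasoned that the product is costly on several counts. It reasoned that a small ring of three different atoms has to be built, and that the conjugation of the starting ring and its amide bond would both be given up. The forecaster concluded that the step should cost much energy, so the saddle point should look like the product. As to the sequence, the forecaster argued that N4 could not reach C1 while still tied to C9, so the old bond would have to lengthen before the new one closes. The forecaster thought that opening and closing differ in character, and it expected two recognisable stages through a single saddle point. With all these costs counted, the barrier was expected to be very high.

For the walk along the path, energies are given in electronic energy at B3LYP-D3(BJ)/def2-SVP in the gas phase, unless something else is named, and a barrier is counted from the minimum at the reactant end of the path; the charges are IAO charges and the bond orders are of Wiberg's kind, in the IAO basis. The place to look in the middle of the path is the nitrogen atom and its two carbon partners: at 51% of the stretch of the path in which the bonds change the electronic energy at B3LYP-D3(BJ)/def2-SVP in the gas phase is 68.0 kcal/mol above the minimum at the reactant end of the path, with N4-C1 at 2.10 Å (bond order 0.14), N4-C9 at 2.35 Å (0.29). Where along this stretch does the energy reach its top? The computed answer is that the transition state lies at 71% of the stretch of the path in which the bonds change. On the position of the saddle point, the blind forecast that the transition state would be late holds: judged by how far the bond changes have come, the transition state is late. The next thing to inspect is the closing three-membered ring just past the top: at 75% of the stretch of the path in which the bonds change the electronic energy at B3LYP-D3(BJ)/def2-SVP in the gas phase is 74.8 kcal/mol above the minimum at the reactant end of the path, with N4-C1 at 1.88 Å (bond order 0.48), N4-C9 at 2.60 Å (0.08). Concerning the sequence of the two bonds at nitrogen, the blind forecast that N4-C9 would change before N4-C1 along the path holds: along the path N4-C9 changes before N4-C1. The forecast that the path would run in two stages does not hold: the path has a single stage. The climb itself comes out of the calculation as a barrier of 75.3 kcal/mol in electronic energy above the minimum at the reactant end of the path at B3LYP-D3(BJ)/def2-SVP in the gas phase. On the same geometries the second method yields a barrier of 73.6 kcal/mol in electronic energy above the minimum at the reactant end of the path at ωB97M-V/def2-TZVP//B3LYP-D3(BJ)/def2-SVP in the gas phase. For the height, the blind forecast of 52.0 kcal/mol for the barrier in electronic energy above the minimum at the reactant end of the path at B3LYP-D3(BJ)/def2-SVP in the gas phase was 23.3 kcal/mol too low.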